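`CO[C:3](=[O:9])[N-:8][N+:4]#[C:7]COC(C)=O`

Note to self on one step, read straight from the drawing. C3 carries a methoxy group and a double bond to O9, and its remaining bond runs to N8. C7 carries a methylene group, and that methylene bears an acetate ester through its oxygen. The step as drawn: `CO[C:3](=[O:9])[N-:8][N+:4]#[C:7]COC(C)=O>>CO[c:3]1[o:9][c:7](COC(C)=O)[n:4][n:8]1`. As drawn, from left to right, this step is a ring closure of an N-acyl nitrile imine to a 1,3,4-oxadiazole. The ring closes through the carbonyl oxygen of the alkoxycarbonyl group on nitrogen, not through that group's alkoxy oxygen. The left side, `CO[C:3](=[O:9])[N-:8][N+:4]#[C:7]COC(C)=O`, is an open chain in which N8 and N4 stand next to each other, N8 with a formal negative charge and N4 with a formal positive charge. N4 is tied to C7 by a triple bond. The right side, `CO[c:3]1[n:8][n:4][c:7](COC(C)=O)[o:9]1`, is a neutral molecule built on a five-membered ring. Going round that ring, the atoms are C3, O9, C7, N4, N8. The new bond is C7-O9, and it closes the ring. No bond between two atoms is gone on the right; some bonds change their drawn order instead. C3-O9 drops to a single bond. N8-C3 rises to a double bond. C7-N4 is triple on the left and double on the right. On the left C7 has two neighbours, N4 and the methylene carbon; on the right it has three, with O9 added. The comparison is of electronic energies in the gas phase; only the level of the energy changes: the geometries are those of B3LYP-D3(BJ)/def2-SVP; reaction energies are differences between the reactant and the product, each at its lowest located minimum. At B3LYP/def2-SVP this step's reaction energy is -22.7 kcal/mol; at B3LYP-D3(BJ)/def2-SVP it is -23.8 kcal/mol: a shift of -1.1 kcal/mol. Among the 134 steps counted for this class, the same change of level shifts the reaction energy by -0.9 kcal/mol in the median, by -1.0 kcal/mol to -0.5 kcal/mol in eight of ten; among those counted, this step lies under that span. On a further step of the class, take 0.9 kcal/mol off its reaction energy at B3LYP/def2-SVP to estimate the one at B3LYP-D3(BJ)/def2-SVP; the margin is 0.4 kcal/mol, as far as that span reaches from the median; that margin is on the change of level alone. This step by the rule: -22.7 kcal/mol less 0.9 kcal/mol comes to -23.6 kcal/mol; at B3LYP-D3(BJ)/def2-SVP the calculation gives -23.8 kcal/mol; the difference, 0.2 kcal/mol, is inside the margin; a step beyond the span's end nearer the median can still lie inside the margin, which is the span's longer side. With the geometries unchanged, a better level, ωB97M-V/def2-TZVP, gives this step a reaction energy of -31.8 kcal/mol.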